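In `C=CC[N+:5](=[CH2:1])[O-:8].CS[C:3]#[C:9]C>>C=CC[N:5]1[CH2:1][C:3](SC)=[C:9](C)[O:8]1`, the bonds to be made are C1-C3 and O8-C9. The step drawn here, read from left to right, is a 1,3-dipolar cycloaddition of a nitrone to an alkyne. The nitrone on the left holds a three-atom chain of C1, N5 and O8: C1 is a methylene carbon joined to N5 by a double bond, N5 carries a formal positive charge and an allyl group, and O8 is bonded to N5 alone and carries a formal negative charge. In the alkyne, C3 and C9 share a triple bond; C3 bears a methylthio group through its sulfur, and C9 bears a methyl group. On the right stands one neutral molecule with a five-membered ring that runs N5, C1, C3, C9, O8 and back to N5. The new bond C1-C3 joins the methylene carbon to the sulfur-bearing alkyne carbon, and the new bond O8-C9 joins the oxygen to the methyl-bearing one. No atom leaves either partner, and no link between two atoms is lost in the drawing. C1-N5 drops to a single bond, and C3-C9 drops to a double bond. The formal charges on N5 and O8 are gone. All energies are electronic energies in the gas phase; one set of geometries, optimised at B3LYP-D3(BJ)/def2-SVP, serves both levels; each reaction energy is taken between the separate, relaxed molecules of the two sides. This step's reaction energy is -49.8 kcal/mol at M06-2X/def2-TZVP and -53.0 kcal/mol at ωB97M-V/def2-TZVP, a shift of -3.2 kcal/mol. Over 416 counted steps of this class, the shift has a median of -2.8 kcal/mol, eight of ten from -3.7 kcal/mol to -1.9 kcal/mol; this step, one of those counted, lies inside that span. Given a further step of the class, the reaction energy at ωB97M-V/def2-TZVP is estimated as the one at M06-2X/def2-TZVP less 2.8 kcal/mol, with a margin of 0.9 kcal/mol (how far the span above reaches from its median); what the margin covers is the shift's spread among the counted steps, not the error of either level. Worked on this step, -49.8 kcal/mol less 2.8 kcal/mol makes -52.6 kcal/mol; the value computed at ωB97M-V/def2-TZVP is -53.0 kcal/mol; the difference, 0.4 kcal/mol, is inside the margin.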